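`COc1ccc(C[C@H]2COc3ccc(C)cc3[C:4]2=[O:5])cc1.[RuH:1]<-1<-2<-3<-4<-56(<-[cH]7[cH]1[cH]5[cH]2[cH]3[cH]47)<-[NH2:3]CC[N]6S(=O)(c1ccc(cc1)C)=O`

The organic partner is a chromanone, a ketone with O5 on C4, a methyl group on the fused benzene ring and a methoxybenzyl group on the ring carbon beside C4, and the drawing gives it no bond to the ruthenium: `COc1ccc(C[C@H]2COc3ccc(C)cc3[C:4]2=[O:5])cc1.[RuH:1]<-1<-2<-3<-4<-56(<-[cH]7[cH]1[cH]5[cH]2[cH]3[cH]47)<-[NH2:3]CC[N]6S(=O)(c1ccc(cc1)C)=O>>COc1ccc(C[C@H]2COc3ccc(C)cc3[C@@H:4]2[OH:5])cc1.[Ru:1]<-1<-2<-3<-4<-56(<-[cH]7[cH]1[cH]5[cH]2[cH]3[cH]47)[N](S(=O)(c1ccc(C)cc1)=O)CC[NH:3]6`

The step is the reduction of a carbonyl group by a ruthenium hydride and the amine bound beside it. On the metal side, Ru1 carries H1 and also bonds to N3, an amine nitrogen with two hydrogens, one of them H3. In the starting complex Ru1 bears benzene and a tosylated ethylenediamine. The structures and energies were obtained with OrbMol v2, a neural network potential. In the drawing C4-H1 and O5-H3 form, and Ru1-H1 and N3-H3 break. This is one step of the cycle, from a complex treated as formed.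

In the product drawing C4 carries O5 and the former H1, O5 carries the former H3, and C4 has become a stereocentre beside the one already in the ring. On the metal, N3 keeps one hydrogen and stays on Ru1, as does the sulfonyl nitrogen.

The drawing leaves some things open. Where does the ketone sit relative to the metal complex at each end? Do the hydride and the proton cross together, or does one run ahead? Is there a stop on the way? And how steep is the climb?

Ends first. At the start and at the end the two molecules form a single complex. No bond lengths are given for the start and the end, as too few were checked.

Now the saddle itself, starting with the hydride. C4-H1 is 1.23 Å at the saddle, and at the saddle point Ru1-H1 stands at 1.88 Å. Then the proton. O5-H3 is 1.30 Å at the saddle, and N3-H3 is 1.20 Å at the saddle. The remaining atoms of the core come next. O5-C4 is 1.32 Å in the transition state, and Ru1-N3 stands at 2.08 Å at the saddle. At the saddle point the angle Ru1-H1-C4 comes to 146°, and at the saddle point the angle N3-H3-O5 comes to 167°. The hydride still bridges metal and carbon at the transition state, nearer to carbon, while the proton is on the move. The path runs through to the alcohol, and it is less sure that no ion pair, with the hydride alone moved, lies on the way behind a saddle point of its own.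

OrbMol v2 was fitted to ωB97M-V/def2-TZVPD, and a small network taught at that level on like steps corrected the electronic energies. On to the energies. Gas-phase electronic energy is meant, counted from the starting form. The step faces an activation barrier of 19.6 kcal/mol. The barrier counts from a single arrangement and conformer of the partners, and a lower one is not ruled out. The step ends 9.2 kcal/mol above its start, and the alcohol complex has a return barrier of 10.4 kcal/mol. Zero-point energy is missing from the electronic energies, while a hydrogen moves in this step.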